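`CC(C)[C@@H:1](C(=O)N(C)C)[C:3](=O)[N:8]=[N+:6]=[N-:7]`

An isopropyl group, a dimethylamide group and an acyl azide sit on one carbon, C1, in the reactant `CC(C)[C@H](C(=O)N=[N+]=[N-])C(=O)N(C)C`; as drawn, the reaction is `CC(C)[C@@H:1](C(=O)N(C)C)[C:3](=O)[N:8]=[N+:6]=[N-:7]>>CC(C)[C@@H:1](C(=O)N(C)C)[N:8]=[C:3]=O.[N:6]#[N:7]`. As drawn, from left to right, this step is a Curtius rearrangement. The left side is a single molecule, in which the azide chain runs N8, N6, N7 from the acyl carbon C3. The right side holds two molecules: the isocyanate `CC(C)[C@H:1]([N:8]=[C:3]=O)C(=O)N(C)C` and dinitrogen `[N:6]#[N:7]`. One bond is new: C1-N8 forms, joining the stereocentre directly to the nitrogen that was attached to the acyl carbon. Two bonds are gone. C1-C3 breaks, which detaches C3 from the carbon bearing the isopropyl and dimethylamide groups, and N8-N6 breaks, which releases N6 and N7 as a separate molecule. The C3-N8 bond, drawn single in the azide, rises to a double bond, and C3 then carries two double bonds, one to N8 and one to its oxygen. The N6-N7 bond, drawn double in the azide, rises to a triple bond in dinitrogen. The formal charges of the azide, plus on N6 and minus on N7, are absent from the right side. C1 is a stereocentre on both sides, and the drawing gives N8 the place that C3 held.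

Throughout this class one molecule becomes two; both reaction energies are differences between the separate, relaxed molecules of the two sides, product side less reactant side; a single level serves throughout, B3LYP-D3(BJ)/def2-SVP in the gas phase, for geometries and harmonic frequencies too; free energies are for ideal gases at 298.15 K, each species at 1 atm. This step's reaction energy: -45.6 kcal/mol in electronic energy, -58.0 kcal/mol in free energy; the correction is -12.4 kcal/mol. The entropy term alone comes to -10.8 kcal/mol: two molecules move and turn freely where one did, and what was vibration is now free motion; zero-point energy and thermal enthalpy make up the other -1.6 kcal/mol of the correction. Over 8,144 computed steps of every class in which one molecule becomes two (up to 24 non-hydrogen atoms), around a median of -15.1 kcal/mol, four in five of the corrections lie from -17.1 kcal/mol to -13.3 kcal/mol; so a step of no known class is estimated by its electronic reaction energy less 15.1 kcal/mol, with 2.0 kcal/mol as the margin. That margin comes from the steps counted, most of which lose a small molecule, and does not hold for every class: many steps that split a molecule take off about 18 kcal/mol. In this one class 224 steps are counted: median correction -12.7 kcal/mol, four fifths of them between -13.3 kcal/mol and -12.0 kcal/mol; this step lies inside that range. Knowing the class sharpens the estimate: take 12.7 kcal/mol off the electronic reaction energy of a further step to reach the one in free energy, margin 0.7 kcal/mol, as far as that range reaches from the median; it is the correction's spread that the margin measures: how accurate the reaction energy is at this level is another matter. For this step the count of molecules alone leads to -60.7 kcal/mol, the calculation to -58.0 kcal/mol: a gap of 2.7 kcal/mol, outside the count's margin of 2.0 kcal/mol. With the class's median instead, -45.6 kcal/mol less 12.7 kcal/mol makes -58.3 kcal/mol, 0.3 kcal/mol away from the computed -58.0 kcal/mol, inside the class's margin of 0.7 kcal/mol; of the two the class's rule lands nearer. This step's electronic reaction energy is better taken from ωB97M-V/def2-TZVP, which on the same geometries gives -55.2 kcal/mol.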